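`C#C/[CH:3]=[CH:5]/[C:6](=[O:8])[NH2:4]`

A: Two bonds carry this step. N4-C3 forms and C6-N4 breaks, which moves the amino group from the carbonyl carbon C6 to C3. The starting amide is `C#C/[CH:3]=[CH:5]/[C:6](=[O:8])[NH2:4]`.

B: And what is left once the nitrogen has gone from C6?

A: `C#C[CH:3]([CH:5]=[C:6]=[O:8])[NH2:4]`. C5-C3 drops to a single bond, C6-C5 rises to a double bond, and O8 stays on C6. The ethynyl group on C3 takes no part in the drawn changes.

B: N4, C6, C5 and C3: is that the whole set of atoms the nitrogen has to travel across?

A: Yes. At the saddle point the reacting atoms form a ring of four atoms. That saddle point and the minima on both sides of it were optimised at B3LYP-D3(BJ)/def2-SVP, and every other level is a single point on those structures.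

B: Then my questions are plain ones. How high is the barrier at the level of the geometries? What does each of the other levels give for it? And how much of it belongs to the dispersion term?

A: A convention before any number: what follows is electronic energy at B3LYP-D3(BJ)/def2-SVP in the gas phase wherever nothing else is named, with each barrier counted from the minimum at the reactant end of the path.

B: Agreed. Go through the levels by name.

A: For the migration of the amino group, the barrier in electronic energy above the minimum at the reactant end of the path in the gas phase, always with the saddle point and the minima on both sides as optimised at B3LYP-D3(BJ)/def2-SVP, comes to 60.9 kcal/mol at B3LYP-D3(BJ)/def2-SVP, 61.3 kcal/mol at B3LYP/def2-SVP and 63.6 kcal/mol at M06-2X/def2-TZVP.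

B: And the reaction energies, in the same order of levels?

A: At the level of the geometries the calculation finds a reaction energy in electronic energy between the minima at the two ends of the path at B3LYP-D3(BJ)/def2-SVP in the gas phase that comes to 28.1 kcal/mol. The same functional with the dispersion term left out has a reaction energy in electronic energy between the minima at the two ends of the path at B3LYP/def2-SVP//B3LYP-D3(BJ)/def2-SVP in the gas phase that comes to 28.5 kcal/mol. The third level yields a reaction energy in electronic energy between the minima at the two ends of the path at M06-2X/def2-TZVP//B3LYP-D3(BJ)/def2-SVP in the gas phase that comes to 24.6 kcal/mol.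

B: Now the shifts of the barrier against the geometries' own level. What does the dispersion term do?

A: On that point, at B3LYP-D3(BJ)/def2-SVP, in electronic energy, the D3(BJ) dispersion term moves the barrier, counted from the minimum at the reactant end of the path, by 0.5 kcal/mol, which counts as about the same.

B: And the change of both functional and basis set?

A: For this saddle point, going from B3LYP-D3(BJ)/def2-SVP to M06-2X/def2-TZVP//B3LYP-D3(BJ)/def2-SVP, in electronic energy in the gas phase, raises the barrier, counted from the minimum at the reactant end of the path, by 2.7 kcal/mol.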